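`C=C(N)[C:2](=O)[C:9](=[O:4])[NH:1]O`

N1-C2, C9-C2 and N1-C9 are the bonds to be made and broken in `C=C(N)[C:2](=O)[C:9](=[O:4])[NH:1]O>>[O+:4]#[C-:9].C=C(N)[C:2](=O)[NH:1]O`. By its class are meant the steps of two public data sets, computed anew, that share its pattern of bonds formed, broken and changed in order between the same elements.

What is the reactant? The reactant `C=C(N)[C:2](=O)[C:9](=[O:4])[NH:1]O` is an open chain with no ring as drawn. Its chain starts at a methylene end, which is doubly bonded to a carbon bearing an amino group. That carbon is joined to C2, C2 to C9, and C9 to N1.

What sits at the reacting atoms? C2 is a ketone carbon: it bears a doubly bonded oxygen, the carbon with the amino group, and C9. C9 is a carbonyl carbon as well, with O4 as its doubly bonded oxygen, and its two single bonds go to C2 and N1. N1 bears one hydrogen and a hydroxyl group, and its one bond to carbon is N1-C9.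

Which bonds go, and which one is new? C9-C2 breaks and N1-C9 breaks, so C9 parts from both of its single-bonded neighbours. N1-C2 forms, and that is the one new bond between heavy atoms of the chain.

What does each fragment bear in the products? The fragment `C=C(N)[C:2](=O)[NH:1]O` has N1 on C2, with the hydrogen and the hydroxyl group still on N1. The fragment `[C-:9]#[O+:4]`, carbon monoxide, holds C9 and O4 alone: C9-O4 is drawn as a triple bond, with a formal negative charge on C9 and a formal positive charge on O4.

What ring is there at the saddle point? There, three of the four labelled atoms form a ring, N1, C2 and C9, and O4 lies outside it.

Both barriers are electronic energies in the gas phase, counted from the minimum at the reactant end of the path, on geometries from B3LYP-D3(BJ)/def2-SVP.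

At M06-2X/def2-TZVP this step's barrier is 61.0 kcal/mol, at ωB97M-V/def2-TZVP 61.0 kcal/mol: a move by 0.0 kcal/mol. Among the 58 steps of its class computed alike the median move is +0.1 kcal/mol; between -0.9 kcal/mol and +0.8 kcal/mol lie eight of ten: this step lies inside that span. A small median move, +0.1 kcal/mol: what counts on a next step of this class computed alike is the allowance, 1.0 kcal/mol around the barrier at M06-2X/def2-TZVP with the median added: it held in eight of ten or more of these steps. On this step itself 61.0 kcal/mol with the median added gives 61.1 kcal/mol, 0.1 kcal/mol from the 61.0 kcal/mol at ωB97M-V/def2-TZVP: within that allowance; with nothing added the two barriers lie 0.0 kcal/mol apart; this step is itself among the 58 steps counted.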